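From `[CH:2]#[N+:8][NH-:9].CC(=O)[C:3]1=[CH:4]C(=O)C=CC1=O>>CC(=O)[C@:3]12C(=O)C=CC(=O)[C@H:4]1[CH:2]=[N:8][NH:9]2`, two new bonds have to be made: C2-C4 forms, and N9-C3 forms. As drawn, no bond breaks outright, and what the reacting atoms give up is bond order. As drawn, from left to right, this step is a 1,3-dipolar cycloaddition of a nitrile imine to an alkene.

The nitrile imine `[CH:2]#[N+:8][NH-:9]` is a chain of three heavy atoms. C2 carries one hydrogen and is joined by a triple bond to N8, which bears the formal positive charge. N8 is joined by a single bond to N9, which bears the formal negative charge and one hydrogen. The alkene partner `CC(=O)[C:3]1=[CH:4]C(=O)C=CC1=O` is a six-membered carbon ring with two ring carbonyl groups and two carbon-carbon double bonds. The double bond that reacts is C4-C3. C3 carries no hydrogen: it bears an acetyl group and is joined to one of the ring carbonyl groups. C4 bears one hydrogen and is joined to the other ring carbonyl group. The second ring double bond lies between two unlabelled carbons and is drawn unchanged in the product.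

The product holds a new ring of five atoms, C3, C4, C2, N8 and N9, fused to the six-membered ring along C4-C3, which drops to a single bond. C2-N8, a triple bond in the reactant as drawn, stands in this ring as a double bond, and the formal charges on N8 and N9 are gone. C2 and N9 each keep their hydrogen. C3 is a quaternary carbon bearing the acetyl group and N9, C4 bears its hydrogen and C2, and both are drawn as defined stereocentres.

Counted from the complex of the two partners: electronic energies, gas phase, geometries from B3LYP-D3(BJ)/def2-SVP throughout. The two molecules first bind to a complex that lies 3.0 kcal/mol below them at B3LYP/def2-SVP; from the separated molecules the saddle point stands at 0.6 kcal/mol: the barriers here count from the complex, where the climb starts. One caution: in a basis of this size each partner borrows the other's basis functions once the two are close, which lowers the complex and the transition state by a few kcal/mol against the separated molecules (basis-set superposition).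

The barrier of this step: 3.6 kcal/mol at B3LYP/def2-SVP; 2.4 kcal/mol at B3LYP-D3(BJ)/def2-SVP; the move, -1.2 kcal/mol. Over 285 steps of the class, computed alike, that change has a median of -2.2 kcal/mol; its middle eight tenths run from -3.2 kcal/mol to -1.2 kcal/mol: this step lies at the upper edge of that span. Add the class's median to a barrier at B3LYP/def2-SVP: in eight of ten or more of these steps the sum lay within 1.0 kcal/mol of the barrier at B3LYP-D3(BJ)/def2-SVP; on a next step of the class allow for as much. For this step the sum is 1.4 kcal/mol and the barrier at B3LYP-D3(BJ)/def2-SVP 2.4 kcal/mol: 1.0 kcal/mol apart, within the allowance; with nothing added the two barriers lie 1.2 kcal/mol apart; this step is one of the 285 steps counted.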